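`CN(C)[C:6](=[CH2:9])[O:7][CH2:2]/[CH:8]=[CH:5]/OC(F)(F)F`

Six atoms carry all the change at the saddle point, and they stand in a ring there: C9, C6, O7, C2, C8 and C5, in a boat shape. The starting material is `CN(C)[C:6](=[CH2:9])[O:7][CH2:2]/[CH:8]=[CH:5]/OC(F)(F)F`. In it C6 bears the dimethylamino group, a double bond to the methylene carbon C9 and a single bond to O7. O7 is tied to the methylene carbon C2, and C2 is attached to the C8-C5 double bond, whose outer carbon C5 bears the trifluoromethoxy group.

Read the product `CN(C)[C:6]([CH2:9][C@H:5](OC(F)(F)F)[CH:8]=[CH2:2])=[O:7]` against that. C9-C5 is the new bond. O7-C2 breaks. C6-O7 rises to a double bond, giving the carbonyl of the dimethylamide group. C2-C8 rises to a double bond as well, which leaves a vinyl group on C5. C9-C6 drops to a single bond, and C8-C5 drops to a single bond. One bond forms, one bond breaks, and four change their order, all in the same step. C5 ends up as a stereocentre holding the trifluoromethoxy group, the vinyl group and the chain to the amide.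

The saddle point and the minima on both sides were optimised at B3LYP-D3(BJ)/def2-SVP in the gas phase; every other level is a single point on those structures. What is open for somebody who wants to quote a barrier for this step? How high is it, and how much does the number depend on the level named beside it?

A word on conventions: energies are given in electronic energy at B3LYP-D3(BJ)/def2-SVP in the gas phase, unless something else is named, and a barrier is counted from the reactant at its lowest located minimum.

Take the shifts before the barriers, beginning with the level that shares part of its name with the geometry's own. According to the calculation, in electronic energy in the gas phase, the change from B3LYP-D3(BJ)/def2-SVP to B3LYP/6-31G(d)//B3LYP-D3(BJ)/def2-SVP raises the barrier, counted from the reactant at its lowest located minimum, by 4.0 kcal/mol. For the other level, in electronic energy in the gas phase, the change from B3LYP-D3(BJ)/def2-SVP to M06-2X/6-31G(d)//B3LYP-D3(BJ)/def2-SVP raises the barrier, counted from the reactant at its lowest located minimum, by 6.0 kcal/mol.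

Now the barriers themselves, in the same order of levels: keeping the structures of the saddle point and of the minima on both sides as B3LYP-D3(BJ)/def2-SVP gave them, the barrier in electronic energy above the reactant at its lowest located minimum in the gas phase is 21.3 kcal/mol at B3LYP-D3(BJ)/def2-SVP, 25.2 kcal/mol at B3LYP/6-31G(d) and 27.3 kcal/mol at M06-2X/6-31G(d).

What does the step return once the ring has been passed? The geometry's own level gives a reaction energy of -34.4 kcal/mol in electronic energy between the separate, relaxed molecules of the two sides at B3LYP-D3(BJ)/def2-SVP in the gas phase. The next level has a reaction energy of -33.2 kcal/mol in electronic energy between the separate, relaxed molecules of the two sides at B3LYP/6-31G(d)//B3LYP-D3(BJ)/def2-SVP in the gas phase. The third level comes out with a reaction energy of -33.8 kcal/mol in electronic energy between the separate, relaxed molecules of the two sides at M06-2X/6-31G(d)//B3LYP-D3(BJ)/def2-SVP in the gas phase.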